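In `O=[CH:6][CH2:9]C[CH:5]=[O:2]>>O=[CH:6][O:2][CH:5]1C[CH2:9]1`, C9-C5 forms, C6-O2 forms and C9-C6 breaks. A class here gathers steps in which the same bonds change; in this step a carbon-carbon bond forms, a carbon-oxygen bond forms, a carbon-carbon bond breaks and a carbon-oxygen double bond becomes a single bond; its fellow members are steps that start from one molecule, from two public data sets, recomputed here. The sorting looks at the changing bonds and at which of them share an atom, at nothing beyond in the molecule; the members hold up to 10 non-hydrogen atoms. The reactant `O=[CH:6][CH2:9]C[CH:5]=[O:2]` is butanedial, a chain of four carbons with an aldehyde group at each end. C6 is the carbon of one aldehyde group; it bears one hydrogen and a doubly bonded oxygen, and it is joined to the methylene carbon C9. C5 is the carbon of the other aldehyde group; it bears one hydrogen and the doubly bonded oxygen O2, and an unlabelled methylene carbon links it to C9. In the same step C5-O2 drops to a single bond. At the saddle point the reacting atoms C9, C5, O2 and C6 make up a ring of four atoms. The product `O=[CH:6][O:2][CH:5]1C[CH2:9]1` is the formate ester of cyclopropanol. New in it is a three-membered ring of C5, C9 and the unlabelled methylene carbon; C5 now bears O2 and one hydrogen, and O2 links this ring to C6, the carbon of a formyl group. The two barriers are taken from the minimum at the reactant end of the path; one level serves throughout, B3LYP-D3(BJ)/def2-SVP in the gas phase, for geometries and harmonic frequencies too; in this class one molecule passes through the saddle point. The zero-point energy is the vibrational energy left at absolute zero; the saddle point's share less the starting point's is added to the electronic barrier. With zero-point energy the barrier of this step reads 73.1 kcal/mol, in electronic energy 73.7 kcal/mol: they differ by the correction, -0.6 kcal/mol. Four in five of 118 counted steps of the class show a correction from -3.8 kcal/mol to -1.5 kcal/mol, median -2.3 kcal/mol; this step's correction lies over that range. With only the electronic barrier of a further step in hand: take off 2.3 kcal/mol, keep 1.5 kcal/mol as margin; at least four of five counted steps lay inside. What the median correction gives here, 71.4 kcal/mol, misses the computed 73.1 kcal/mol by 1.7 kcal/mol: outside the margin.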